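The bonds to be made and broken are named by the labels in `O=[C:2]([CH:7]=[N+:3]=[N-:9])[CH2:1]Oc1ccccc1>>[N:9]#[N:3].O=[C:2]=[CH:7][CH2:1]Oc1ccccc1`. The step drawn here, read from left to right, is a Wolff rearrangement. The left side is a single molecule, a diazo ketone. Its chain starts at the phenoxy oxygen, which is bonded to the methylene carbon C1. C1 carries two hydrogens and is bonded to the carbonyl carbon C2. C2 bears the carbonyl oxygen and no hydrogen, and its third neighbour is C7. C7 carries one hydrogen and the diazo group, drawn with a double bond from C7 to N3 and a double bond from N3 to the terminal nitrogen N9. The formal plus charge sits on N3 and the formal minus charge on N9. The right side holds two molecules, dinitrogen and a ketene that bears a phenoxymethyl group. One bond has to form: C1-C7, which joins the methylene carbon to the diazo carbon. Two bonds have to break. C1-C2 is lost, and the methylene carbon parts from the carbonyl carbon. C7-N3 breaks, and that separates the two nitrogens from the carbon chain. Two further bonds change order in the same step: C2-C7 rises to a double bond, and N3-N9 rises to a triple bond. The phenyl ring and the bond from C1 to the phenoxy oxygen are drawn the same on both sides. New in the products is the ketene unit: C2 now bears the oxygen and C7 by double bonds and nothing else, C7 bears C1 and its hydrogen, and N3 and N9 stand as a neutral molecule with no formal charges. In this class one molecule passes through the saddle point; level, geometries and harmonic frequencies: B3LYP-D3(BJ)/def2-SVP; an ideal gas, 298.15 K, 1 atm; barriers count from the reactant at its lowest located minimum. Added here are the changes in zero-point energy and thermal enthalpy and the entropy term, which is minus the temperature times the change in entropy. A correction of -4.6 kcal/mol leads from 47.3 kcal/mol in electronic energy to 42.7 kcal/mol in free energy. The entropy term alone comes to -1.7 kcal/mol: a single molecule keeps its translation and nearly all its rotation on the way to the saddle point. 104 reactions counted for the class: a median correction of -4.9 kcal/mol, four in five between -5.6 kcal/mol and -3.6 kcal/mol; here it lies inside that range. For a further reaction of the class: its electronic barrier less 4.9 kcal/mol, margin 1.3 kcal/mol: enough in at least four of five counted reactions. Here: 42.4 kcal/mol with the median correction, 42.7 kcal/mol by the calculation: 0.3 kcal/mol apart, inside the margin. With the geometries unchanged, a better level, ωB97M-V/def2-TZVP, gives this step an electronic barrier of 39.7 kcal/mol.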